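Notes to self on the cycloaddition of `CC1=CCC=C1` with `O=CC(F)(F)F`, written so I can follow them again later.

Start with what sits where. In the labelled ring `C[C:9]1=[CH:3]C[CH:1]=[CH:4]1` the four carbons C1, C4, C9 and C3 carry the two drawn double bonds, and the methyl group stands on C9, an inner position of that chain. C1 and C3 are the two ends, and both are joined to the ring's methylene carbon. In `FC(F)(F)[CH:5]=[O:7]` the trifluoromethyl group stands on C5, the carbonyl carbon, and O7 carries nothing else.

Now the bookkeeping against the product `C[C:9]1=[CH:4][C@H:1]2C[C@@H:3]1[O:7][C@@H:5]2C(F)(F)F`. C1-C5 forms and C3-O7 forms, so the oxygen ends up on the bridgehead next to the methyl-bearing carbon C9. C1-C4 drops to a single bond, C9-C3 drops to a single bond, and C5-O7 drops to a single bond. C4-C9 rises to a double bond. At the transition state the reacting atoms form a ring of six atoms, and the shape is exo.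

That is all the drawing tells me. The open questions: how high is the saddle point above the two molecules, and what does that height depend on once the geometry is fixed? Which functional gives which number? How far does a continuum solvent move it?

The convention comes in here: barriers are counted from the separated molecules; unless something else is named they are given in electronic energy, in the gas phase, at ωB97M-V/def2-TZVP//B3LYP-D3(BJ)/def2-SVP.

On that footing the calculation finds a barrier in electronic energy above the separated molecules at ωB97M-V/def2-TZVP//B3LYP-D3(BJ)/def2-SVP in the gas phase that comes to 12.4 kcal/mol.

One saddle point, several correct quotations, and the level is the thing to vary next. Side by side: with the saddle point and the minima on both sides kept as optimised at B3LYP-D3(BJ)/def2-SVP, the barrier in electronic energy above the separated molecules in the gas phase comes to 7.4 kcal/mol at B3LYP-D3(BJ)/def2-SVP, 8.7 kcal/mol at M06-2X/6-31G(d), 8.5 kcal/mol at PBE0-D3(BJ)/def2-TZVP, 14.7 kcal/mol at ωB97X-D/def2-TZVP and 12.4 kcal/mol at ωB97M-V/def2-TZVP.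

Each of the other levels can also be set against the geometry's own level. For the small-basis hybrid meta functional, going from B3LYP-D3(BJ)/def2-SVP to M06-2X/6-31G(d)//B3LYP-D3(BJ)/def2-SVP, in electronic energy in the gas phase, raises the barrier, counted from the separated molecules, by 1.3 kcal/mol. Next in my list, going from B3LYP-D3(BJ)/def2-SVP to PBE0-D3(BJ)/def2-TZVP//B3LYP-D3(BJ)/def2-SVP, in electronic energy in the gas phase, raises the barrier, counted from the separated molecules, by 1.1 kcal/mol. For the range-separated functional, going from B3LYP-D3(BJ)/def2-SVP to ωB97X-D/def2-TZVP//B3LYP-D3(BJ)/def2-SVP, in electronic energy in the gas phase, raises the barrier, counted from the separated molecules, by 7.3 kcal/mol.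

Note for later: whenever I quote this barrier, I must write the level beside it.

The medium is the remaining variable, with two solvents and two continuum models each. For toluene, going from the gas phase to a conductor-like polarizable continuum model of toluene at B3LYP-D3(BJ)/def2-SVP, in electronic energy, moves the barrier, counted from the separated molecules, by 0.4 kcal/mol, which counts as about the same. With the other toluene model, going from the gas phase to the SMD (solvation model based on density) continuum model of toluene at B3LYP-D3(BJ)/def2-SVP, in electronic energy, moves the barrier, counted from the separated molecules, by 0.3 kcal/mol, which counts as about the same. For acetonitrile, going from the gas phase to a conductor-like polarizable continuum model of acetonitrile at B3LYP-D3(BJ)/def2-SVP, in electronic energy, moves the barrier, counted from the separated molecules, by 0.8 kcal/mol, which counts as about the same. And finally, going from the gas phase to the SMD (solvation model based on density) continuum model of acetonitrile at B3LYP-D3(BJ)/def2-SVP, in electronic energy, moves the barrier, counted from the separated molecules, by 0.0 kcal/mol, which counts as about the same.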